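Here is the reaction with its reacting atoms labelled: `CC[CH:6]=[C:5]=O.CCC=[C:7]=[O:8]>>CC/C=[C:7]1\[C@H:6](CC)[C:5](=O)[O:8]1`. I start with what sits on those atoms. Both partners are the same ethylketene, and the labels are there to tell the two molecules apart. In the one that supplies C5 and C6, C6 carries an ethyl group and a hydrogen and is double-bonded to C5, the central ketene carbon. C5 carries an oxygen of its own, and that oxygen has no label. In the other molecule, C7 is the central ketene carbon, with O8 double-bonded on one side and, on the other, a double bond to a carbon bearing an ethyl group. Neither C5 nor C7 has a hydrogen or an alkyl group directly attached.

Now read across the arrow. Two new bonds form: C6 joins C7, and O8 joins C5. The product as drawn has a four-membered ring made of three carbons and one oxygen, which makes it a lactone. C5 keeps its own oxygen as the ring carbonyl, and O8 is now the ring oxygen, so the carbonyl of the second ketene has become the ether side of the lactone. C7 keeps its double bond to the carbon outside the ring, so a propylidene group hangs off the ring at C7. C6 is now a ring carbon with its ethyl group and its hydrogen, and the drawing specifies a stereocentre there. So this is a ketene dimer with one ketene kept as an alkene on the ring.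

How high is this step?

No structure was relaxed in a solvent: each number there rests on single points at the gas-phase geometries and is set against the gas phase; energies are electronic, at B3LYP-D3(BJ)/def2-SVP, the barrier counted from the complex of the two partners; 0.5 kcal/mol or less counts as about the same. In the calculation, this dimerisation has a barrier of 23.9 kcal/mol in the gas phase. Acetonitrile lowers the barrier by 7.1 kcal/mol in the conductor-like model and lowers it by 7.1 kcal/mol in SMD. Toluene lowers the barrier by 3.7 kcal/mol in the conductor-like model and lowers it by 3.2 kcal/mol in SMD. Of the two solvents in the conductor-like model, acetonitrile gives the lower barrier, by 3.4 kcal/mol. Charges are IAO charges. As drawn, C6 is the ethyl-bearing carbon of one ketene, C5 is that ketene's central carbon, C7 is the central carbon of the other ketene and O8 is its oxygen; C6-C7 forms, C5-O8 forms, C6-C5 drops to a single bond and C7-O8 drops to a single bond. The labelled atoms bear about as much charge, whatever its sign, at the transition state as at the reactant end of the path. Of every 100 steps computed alike whose labelled atoms bear about as much charge, signs aside, at the transition state, acetonitrile in the conductor-like model lowers the barrier in 51, leaves it about the same in 33 and raises it in 16: this step is one of the 51 with the lower barrier; in SMD acetonitrile lowers this step's barrier.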